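`C[C:5](N)=[O:7].O[C:3]#[CH:2]`

Start with the bonds, and keep your eye on four atoms. C5-C2 forms and O7-C3 forms. These are the two new bonds, and they join the amide `C[C:5](N)=[O:7]` to the alkyne `[CH:2]#[C:3]O`. What happens to the bonds that were already there? C5-O7 drops to a single bond, and C3-C2, drawn triple in the alkyne, is drawn double in the product `C[C@]1(N)C=C(O)O1`. With labels the whole step reads `C[C:5](N)=[O:7].O[C:3]#[CH:2]>>C[C@@:5]1(N)[O:7][C:3](O)=[CH:2]1`.

Where do these four atoms stand at the saddle point? There the reacting atoms C5, O7, C3 and C2 form a ring of four atoms. The methyl and amino groups stay on C5, and the hydroxyl group stays on C3.

Now you can ask the questions that the drawing leaves open. How high is the barrier? And how far does the answer depend on the level that is asked? Before any number you need the convention: energies are given in electronic energy at B3LYP-D3(BJ)/def2-SVP in the gas phase, unless something else is named, and a barrier is counted from the separated molecules. The saddle point and the minima on both sides were optimised at that level, and every other level is a single point on those geometries.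

For the geometry's own level the calculation gives a barrier in electronic energy above the separated molecules at B3LYP-D3(BJ)/def2-SVP in the gas phase that comes to 38.9 kcal/mol. What does the same level give once the dispersion term is left out? You get a barrier in electronic energy above the separated molecules at B3LYP/def2-SVP//B3LYP-D3(BJ)/def2-SVP in the gas phase that comes to 43.0 kcal/mol. As for that term itself, at B3LYP-D3(BJ)/def2-SVP, in electronic energy, the D3(BJ) dispersion term lowers the barrier, counted from the separated molecules, by 4.1 kcal/mol.

Next come the two levels with the triple-zeta basis set. One of them yields a barrier in electronic energy above the separated molecules at M06-2X/def2-TZVP//B3LYP-D3(BJ)/def2-SVP in the gas phase that comes to 42.1 kcal/mol. Measured against the starting value, in electronic energy in the gas phase, the change from B3LYP-D3(BJ)/def2-SVP to M06-2X/def2-TZVP//B3LYP-D3(BJ)/def2-SVP raises the barrier, counted from the separated molecules, by 3.2 kcal/mol. And the remaining level? The single points there lead to a barrier in electronic energy above the separated molecules at ωB97M-V/def2-TZVP//B3LYP-D3(BJ)/def2-SVP in the gas phase that comes to 39.6 kcal/mol. For this pair of levels, in electronic energy in the gas phase, the change from B3LYP-D3(BJ)/def2-SVP to ωB97M-V/def2-TZVP//B3LYP-D3(BJ)/def2-SVP moves the barrier, counted from the separated molecules, by 0.7 kcal/mol, which counts as about the same.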